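What happens to the atoms of this molecule when it rearranges, and how large a barrier does the step carry?

Take it patiently, one atom at a time, and start with the groups on the reacting atoms, which the drawing gives directly: `C[C@:6](N)([O:3]N)[CH2:8][CH3:1]>>C[C:6](N)([CH3:1])[CH2:8][O:3]N`. In this step, as in every member of its class, a carbon-carbon bond forms, a carbon-oxygen bond forms, a carbon-carbon bond breaks and a carbon-oxygen bond breaks; the members are steps that start from one molecule, all from two public data sets and recomputed here. Of a structure only the changing bonds, and which of them have an atom in common, decide on membership; 10 non-hydrogen atoms is the largest member's size.

The reactant is a single neutral open-chain molecule, and its centre is C6, a carbon drawn with a defined configuration. Four different groups sit on C6: a methyl group, an amino group, the oxygen O3 and the methylene carbon C8. O3 has two neighbours, C6 and the nitrogen of a second amino group, which makes this substituent an aminooxy group. C8 bears two hydrogens and the carbon C1, and C1 is a methyl carbon with three hydrogens at the end of an ethyl group on C6.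

Now the bonds. At C6, C6-O3 breaks and C6-C1 forms. At C8, C8-C1 breaks and C8-O3 forms. At the saddle point, the reacting atoms C1, C6, C8 and O3 form a ring of four atoms.

In the product, `C[C:6]([CH3:1])(N)[CH2:8][O:3]N`, C6 now bears two methyl groups beside its amino group and has no configuration drawn, and C8 now bears the aminooxy group through O3.

Measured from the minimum at the reactant end of the path, the two barriers share one level, B3LYP-D3(BJ)/def2-SVP, which also gave geometries and harmonic frequencies; the gas counts as ideal, 1 atm, 298.15 K; in this class one molecule passes through the saddle point. A free energy of activation holds more than the electronic barrier: the changes in zero-point energy and thermal enthalpy, and the entropy change times minus the temperature. In electronic energy the barrier is 87.5 kcal/mol, in free energy 82.8 kcal/mol: this step's correction comes to -4.7 kcal/mol. -1.0 kcal/mol is the entropy term by itself: translation and nearly all rotation of the single molecule carry through to the saddle point unchanged. Four in five of 92 counted steps of the class show a correction from -6.5 kcal/mol to -2.4 kcal/mol, median -4.9 kcal/mol; this step's correction lies inside that range. An estimate for a further step of the class: its electronic barrier with 4.9 kcal/mol taken off, give or take 2.5 kcal/mol; at least four counted steps in five bear that out. The rule's answer for this step is 82.6 kcal/mol, the calculated barrier 82.8 kcal/mol; they part by 0.2 kcal/mol: inside the margin.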